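What did the forecaster have to go on? The drawn structures, the list of bonds that change, the method and the question; of the calculation's numbers it saw nothing. The reaction is `CC(N)(C#N)[C:6](O)=[O:8].[H][H]>>CC(N)(C#N)[CH:6](O)[OH:8]`, and partner A is `[H][H]`, which bears Ha and Hb, and partner B is `CC(N)(C#N)[C:6](=[O:8])O`, which bears C6 and O8. As drawn, C6-Hb forms, O8-Ha forms and Ha-Hb breaks, while C6-O8 drops to a single bond. The four reacting atoms have to meet in a ring of four.

The forecaster reasoned that a four-membered arrangement of this kind would give poor overlap between the bond of the hydrogen molecule and the pi system of the carbonyl group. It reasoned that the hydrogen molecule would have to be stretched and polarised while the new bonds to carbon and oxygen form. The hydroxyl group on C6 was expected to feed lone-pair density into the carbonyl group, so that C6 should take up Hb less readily. The forecaster judged the cyano group too remote to offset that cost. A very costly climb was therefore expected. The forecaster assumed that the reaction would be about thermoneutral or somewhat unfavourable, and it reasoned that the transition state should therefore be late. The forecaster thought that transfer of Ha to O8 would run ahead of transfer of Hb to C6, so that the distance to carbon should be the longer of the two.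

What has to be known first is the geometry at the saddle point. Along the carbon-hydrogen contact, the optimised structure has C6-Hb measuring 1.60 Å at the transition state. On this distance, the forecast of 1.55 Å for C6-Hb was 0.05 Å too short, which counts as a hit. Where does Ha stand relative to the oxygen? The same structure shows O8-Ha measuring 1.28 Å. The forecast of 1.25 Å for O8-Ha was 0.03 Å too short, which counts as a hit. The bond of partner A is the remaining distance to ask about, and the calculation finds Ha-Hb measuring 1.06 Å, beside Ha-Hb measuring 0.76 Å at the reactant end of the path.

Distances alone do not say how far each bond has changed; for that a convention is needed: the bond orders are of Wiberg's kind, in the IAO basis and the charges are IAO charges, at B3LYP-D3(BJ)/def2-SVP. By this measure C6-Hb has made 35% of its change in bond order at the transition state, and O8-Ha has made 34% of its change in bond order. For the bond that breaks, Ha-Hb has made 69% of its change in bond order. Over all of them, on average the three forming and breaking bonds stand at 46% of their change in bond order. As to where the saddle point lies on the path, the blind forecast that the transition state would be late does not hold: this is a central transition state.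

How high is the climb? A convention comes before any energy: unless something else is named, an energy here is an electronic energy at ωB97M-V/def2-TZVP on geometries from B3LYP-D3(BJ)/def2-SVP in the gas phase, and a barrier is counted from the complex of the two partners. The end points of the path are separated by a -11.8 kcal/mol reaction energy in electronic energy between the minima at the two ends of the path at ωB97M-V/def2-TZVP//B3LYP-D3(BJ)/def2-SVP in the gas phase. In electronic energy at this level the reaction is downhill, so the forecaster's guess that it would be about thermoneutral or somewhat unfavourable does not hold. For the climb itself the computed value is a 68.9 kcal/mol barrier in electronic energy above the complex of the two partners at ωB97M-V/def2-TZVP//B3LYP-D3(BJ)/def2-SVP in the gas phase. Against that figure, the blind forecast of 82.0 kcal/mol for the barrier in electronic energy above the complex of the two partners at ωB97M-V/def2-TZVP//B3LYP-D3(BJ)/def2-SVP in the gas phase was 13.1 kcal/mol too high.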